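`C/[N+:7]([CH2-:6])=[CH:5]/[C:8](C)=[O:10].CO[C:1]#[CH:3]>>CO[C:1]1=[CH:3][C@H:5]([C:8](C)=[O:10])[N:7](C)[CH2:6]1`

`C/[N+:7]([CH2-:6])=[CH:5]/[C:8](C)=[O:10].Cl[C:1]#[CH:3]>>C[N:7]1[CH2:6][C:1](Cl)=[CH:3][C@H:5]1[C:8](C)=[O:10]`

The two reactions drawn here belong to one class: read from left to right, each is a 1,3-dipolar cycloaddition of an azomethine ylide to an alkyne.

The single change between the two structures is the group on C1 of the alkyne: the methoxy member carries a methoxy group there, bonded through its oxygen, and the chloro member carries a chlorine atom. The partner in both is the same azomethine ylide, built around the three-atom chain C6, N7 and C5. C6 is a methylene end with the formal negative charge; N7 holds the formal positive charge and a methyl group, and it is double-bonded to C5. C5 has one hydrogen and an acetyl group, whose carbonyl carbon is C8 and whose oxygen is O10. The alkyne has the triple bond C3-C1, with a hydrogen on C3. In both members two bonds form, C5-C3 and C6-C1, and no bond breaks as drawn. So the changed group stands on a reacting atom: C1 gains a bond to C6. The products are five-membered rings of C1, C3, C5, N7 and C6, with a neutral N7 that keeps its methyl group. C3-C1 is a double bond in each ring, N7-C5 has become a single bond, and C5 holds the acetyl group and one hydrogen.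

Every barrier below is computed at B3LYP-D3(BJ)/def2-SVP in the gas phase; gaps of 1.0 kcal/mol or less are left uncalled; the zero of both barriers is the separated molecules; each structure is optimised at B3LYP-D3(BJ)/def2-SVP, and the harmonic frequencies are computed on it at the same level; for the free energies every molecule counts as an ideal gas at 1 atm and 298.15 K; the free energy, unlike the electronic energy, counts that two separate molecules give up free motion to reach one saddle point.

In electronic energy the calculation gives 2.7 kcal/mol for the methoxy member and 2.8 kcal/mol for the chloro member; with 0.1 kcal/mol between the two, the barriers are too close to call.

The methoxy member comes to a barrier of 15.2 kcal/mol in free energy, the chloro member to one of 13.8 kcal/mol; between the two lies a gap of 1.4 kcal/mol, the chloro member being the lower.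

Between electronic energy and free energy the two barriers move by +12.5 kcal/mol (the methoxy member) and +11.0 kcal/mol (the chloro member); the gap between the two, counted as the chloro member's barrier less the methoxy member's, changes from +0.1 kcal/mol to -1.4 kcal/mol, by 1.5 kcal/mol.

Across 32 counted pairs of 41 reactions in this class, by size, the median move is 13.5 kcal/mol for a barrier and 0.5 kcal/mol for a gap, and eight gaps of ten move by 1.2 kcal/mol or less; where the gap is called in electronic energy, in 16 pairs, the order holds in free energy in 14, turns in none and is too close to call in 2; this pair is one of those counted.

As for a further pair of this class, what the gap is in electronic energy serves as the estimate in free energy, and eight of ten stay within 1.2 kcal/mol of that; the barriers themselves move at least twice as far: 13.5 kcal/mol in the median against 0.5 kcal/mol; the 1.2 kcal/mol comes from the spread of the gaps' moves and says nothing of the error of the harmonic treatment.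

With 1.5 kcal/mol, the move of this pair's gap lies beyond the allowance of 1.2 kcal/mol; and an order that cannot be called in electronic energy is called in free energy: the lower barrier is the chloro member's.

How often such an estimate holds was counted on some computed cases of the class; for further cases it may hold less often.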